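Question: for the addition `FC(F)(F)[C:6]#[N+:9][O-:4].COC[CH:8]=[CH2:1]>>COC[C@@H:8]1[O:4][N:9]=[C:6](C(F)(F)F)[CH2:1]1`, how high is the barrier, and how does the number depend on where the count starts, on the level of theory and on the medium?

Read the drawn structures to begin with. In `[O-:4][N+:9]#[C:6]C(F)(F)F` the carbon C6 carries a trifluoromethyl group and is joined to N9, which bears the formal positive charge; O4 bears the negative one. In `[CH2:1]=[CH:8]COC` the atom C1 is an unsubstituted methylene end, while C8 carries a methoxymethyl group. C6-C1 forms and O4-C8 forms, and the product `COC[C@H]1CC(C(F)(F)F)=NO1` contains a ring of five atoms.

The forecaster reasoned that the trifluoromethyl group makes the vacant orbital of the dipole easier to reach for the filled orbital of the alkene. It thought that the methoxymethyl group donates only weakly through its saturated carbon, so the alkene should behave like an unactivated terminal olefin. The forecaster judged nitrile oxides to be reactive dipoles, and the barrier was expected at the easier end of what the forecaster assumed for such additions. For the reaction energy the forecaster argued that two sigma bonds replace one pi bond and the weak bonding of the dipole, and that the resulting ring should be a stable one.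

Before any energy, the convention: energies are given in electronic energy at ωB97M-V/def2-TZVP//B3LYP-D3(BJ)/def2-SVP in the gas phase, unless something else is named, and a barrier is counted from the separated molecules. For the climb to the saddle point the calculation gives a barrier in electronic energy above the separated molecules at ωB97M-V/def2-TZVP//B3LYP-D3(BJ)/def2-SVP in the gas phase that comes to 10.7 kcal/mol. The blind forecast of 12.0 kcal/mol for the barrier in electronic energy above the separated molecules at ωB97M-V/def2-TZVP//B3LYP-D3(BJ)/def2-SVP in the gas phase was 1.3 kcal/mol too high, which counts as a hit. Across the whole step it finds a reaction energy in electronic energy between the separate, relaxed molecules of the two sides at ωB97M-V/def2-TZVP//B3LYP-D3(BJ)/def2-SVP in the gas phase that comes to -58.0 kcal/mol. As to this second quantity, the blind forecast of -45.0 kcal/mol for the reaction energy in electronic energy between the separate, relaxed molecules of the two sides at ωB97M-V/def2-TZVP//B3LYP-D3(BJ)/def2-SVP in the gas phase was 13.0 kcal/mol too high.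

Now the starting point of the count. The two partners form a complex ahead of the saddle point, and from that zero one obtains a barrier in electronic energy above the complex of the two partners at ωB97M-V/def2-TZVP//B3LYP-D3(BJ)/def2-SVP in the gas phase that comes to 13.6 kcal/mol. At the level of the geometry, counted from the complex of the two partners the barrier in electronic energy at B3LYP-D3(BJ)/def2-SVP in the gas phase is 4.8 kcal/mol higher than counted from the separated molecules. One caution: in a basis of this size each partner borrows the other's basis functions once the two are close, which lowers the complex and the transition state by a few kcal/mol against the separated molecules (basis-set superposition).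

Next the level of theory, with the geometries kept as they are: on the geometries optimised at B3LYP-D3(BJ)/def2-SVP, the saddle point's and those of the minima on both sides, the barrier in electronic energy above the separated molecules in the gas phase comes to 6.2 kcal/mol at B3LYP-D3(BJ)/def2-SVP, 3.8 kcal/mol at B3LYP-D3(BJ)/6-31G(d), 8.3 kcal/mol at B3LYP-D3(BJ)/def2-TZVP and 10.7 kcal/mol at ωB97M-V/def2-TZVP. Against the geometry's own level, in electronic energy in the gas phase, the change from B3LYP-D3(BJ)/def2-SVP to B3LYP-D3(BJ)/6-31G(d)//B3LYP-D3(BJ)/def2-SVP lowers the barrier, counted from the separated molecules, by 2.4 kcal/mol. With the other basis, in electronic energy in the gas phase, the change from B3LYP-D3(BJ)/def2-SVP to B3LYP-D3(BJ)/def2-TZVP//B3LYP-D3(BJ)/def2-SVP raises the barrier, counted from the separated molecules, by 2.1 kcal/mol.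

The medium closes the answer. For acetonitrile, going from the gas phase to a conductor-like polarizable continuum model of acetonitrile at B3LYP-D3(BJ)/def2-SVP, in electronic energy, moves the barrier, counted from the separated molecules, by 0.8 kcal/mol, which counts as about the same, and going from the gas phase to the SMD (solvation model based on density) continuum model of acetonitrile at B3LYP-D3(BJ)/def2-SVP, in electronic energy, moves the barrier, counted from the separated molecules, by 0.5 kcal/mol, which counts as about the same. For toluene, going from the gas phase to a conductor-like polarizable continuum model of toluene at B3LYP-D3(BJ)/def2-SVP, in electronic energy, moves the barrier, counted from the separated molecules, by 0.5 kcal/mol, which counts as about the same, and going from the gas phase to the SMD (solvation model based on density) continuum model of toluene at B3LYP-D3(BJ)/def2-SVP, in electronic energy, moves the barrier, counted from the separated molecules, by 0.7 kcal/mol, which counts as about the same.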